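The question is which bonds change in the step `CC[C:9]1=[CH:3][CH:1]=[CH:6][C@@H:4]1[B:7](C)C>>CC[C@@:9]1([B:7](C)C)[CH:3]=[CH:1][CH:6]=[CH:4]1` and what barrier the calculation gives for it. In the reactant `CC[C:9]1=[CH:3][CH:1]=[CH:6][C@@H:4]1[B:7](C)C` the dimethylboryl group stands on C4, a ring carbon that also bears one hydrogen, and the ethyl group stands on C9, the ring carbon next to C4. As drawn, from left to right, this step is a [1,5]-sigmatropic shift of a boryl group around a cyclopentadiene ring. The ring of the reactant has five carbons, in the order C9, C3, C1, C6, C4, and it closes from C4 back to C9. C9 bears the ethyl group and no hydrogen, and a double bond joins it to C3. A second double bond joins C1 to C6, and a single bond between C3 and C1 links the two double bonds into a diene. C3, C1 and C6 each bear one hydrogen. C4 is the one saturated ring carbon and is drawn as a stereocentre, with boron, hydrogen, C6 and C9 as its four neighbours. Boron, B7, has three carbon neighbours: the two methyl carbons and C4.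

In the step, B7-C4 breaks and B7-C9 forms, so boron changes its ring carbon for the adjacent one. C9-C3 drops to a single bond, and so does C1-C6. C4-C6 rises to a double bond, and so does C3-C1. In the product `CC[C:9]1([B:7](C)C)[CH:3]=[CH:1][CH:6]=[CH:4]1` the saturated ring carbon is C9, which bears both the ethyl group and the dimethylboryl group, and the new diene runs over C3, C1, C6 and C4, with C4 keeping its hydrogen.

Counted from the reactant at its lowest located minimum: electronic energies, gas phase, geometries from B3LYP-D3(BJ)/def2-SVP throughout. 7.4 kcal/mol at B3LYP/def2-SVP, 7.5 kcal/mol at B3LYP-D3(BJ)/def2-SVP: this step's barrier moves by +0.1 kcal/mol between the two. Its class, 38 steps computed alike, has a median of +0.1 kcal/mol for that change, with eight of ten from -0.9 kcal/mol to +0.8 kcal/mol: this step lies inside that span. Between B3LYP/def2-SVP and B3LYP-D3(BJ)/def2-SVP the class's median move is small, +0.1 kcal/mol: on a next step of this class computed alike it is the allowance that counts: 1.0 kcal/mol around the barrier at B3LYP/def2-SVP with the median added, as in eight of ten or more of these steps. For this step the sum is 7.5 kcal/mol and the barrier at B3LYP-D3(BJ)/def2-SVP 7.5 kcal/mol: 0.0 kcal/mol apart, within the allowance; taken as it is, the barrier at B3LYP/def2-SVP misses that at B3LYP-D3(BJ)/def2-SVP by 0.1 kcal/mol; this step is one of the 38 steps counted.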